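Here is the drawing the forecaster was handed, and you start with nothing more than that: `[N-:4]=[N+:1]=[O:7].C[Si](C)(C)O[CH:9]=[CH2:2]>>C[Si](C)(C)O[C@@H:9]1[N:4]=[N:1][O:7][CH2:2]1`. The forecaster thought at once that the nitrogen-nitrogen-oxygen dipole would be a reluctant reaction partner. The step drawn here, read from left to right, is a 1,3-dipolar cycloaddition of nitrous oxide to an alkene. The rest you can read off the drawing yourself. Partner A is `[N-:4]=[N+:1]=[O:7]`, which bears N1, N4 and O7, and partner B is `[CH2:2]=[CH:9]O[Si](C)(C)C`, which bears C2 and C9. Two new bonds form, O7-C2 and N4-C9. The product ring holds five atoms, and the trimethylsilyloxy group stands on C9.

What would you make of these two molecules? The forecaster reasoned that the end atoms of partner A held their electrons tightly and that the dipole resisted losing its linearity. The forecaster expected partner B to be an electron-rich alkene, with the silyloxy group pushing density onto C2. C2 should then be the nucleophilic end, and C9 should be able to carry partial positive charge. The forecaster reasoned that C2 would attack the oxygen end of the dipole and that the bond from N4 to C9 would trail behind. So O7-C2 should be substantially formed at the saddle point, and N4-C9 should be considerably longer. And the barrier? The silyloxy group should help, but the stiffness of the dipole should keep the climb above that of an ordinary dipole. The forecaster judged that one bond well developed and the other barely begun would make a central transition state overall.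

Now let us go to the calculation, and take the geometry as our starting point. On the shape of the path, the path runs in one stage. What do you see at the saddle point itself? The optimised structure has O7-C2 measuring 2.01 Å at the transition state. The forecast of 2.05 Å for O7-C2 came out 0.04 Å too long, which counts as a hit. That bond ends at O7-C2 measuring 1.43 Å at the product end of the path. And the other new bond? The computed saddle point has N4-C9 measuring 2.04 Å at the transition state. The forecast of 2.50 Å for N4-C9 came out 0.46 Å too long. The ring then closes with N4-C9 measuring 1.50 Å at the product end of the path.

Lengths are one ruler, and bond orders are another. By bond order is meant the Wiberg bond order in the IAO basis, by charge the IAO charge, at B3LYP-D3(BJ)/def2-SVP. For the new bonds you find O7-C2 with a bond order of 0.39 at the transition state and N4-C9 with a bond order of 0.41. In the same structure the bonds of the two starting molecules stand at O7-N1 with a bond order of 1.35, C2-C9 with a bond order of 1.40 and N4-N1 with a bond order of 2.07. How far along the way is that? O7-C2 has covered 41% of the way to its product bond order, and N4-C9 has covered 45% of the way to its product bond order. The two forming bonds have made 43% of their change in bond order on average. The blind forecast that the transition state would be central holds: the transition state is central.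

Next, the orbitals of the separate partners. Which pair should you look at? Partner B brings the HOMO of partner B at -6.3 eV at B3LYP-D3(BJ)/def2-SVP, and partner A brings the LUMO of partner A at -0.5 eV at B3LYP-D3(BJ)/def2-SVP. The gap from the HOMO of partner B to the LUMO of partner A at B3LYP-D3(BJ)/def2-SVP, 5.8 eV, is smaller than the gap from the HOMO of partner A to the LUMO of partner B at B3LYP-D3(BJ)/def2-SVP, 10.1 eV.

Now we come to the energies, and you need to know the terms on which they are stated. The setting, unless another is named: electronic energy, ωB97M-V/def2-TZVP//B3LYP-D3(BJ)/def2-SVP, the gas phase, with a barrier measured from the separated molecules. Begin with the two ends of the path: the step as drawn delivers a -11.7 kcal/mol reaction energy between the separate, relaxed molecules of the two sides, in electronic energy at ωB97M-V/def2-TZVP//B3LYP-D3(BJ)/def2-SVP in the gas phase.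

What does it cost to get to the saddle point? Take the two partners apart in your mind and bend each one into place. The bill opens with 39.3 kcal/mol of electronic energy to distort partner A into its transition-state shape at B3LYP-D3(BJ)/def2-SVP in the gas phase. Next comes 9.7 kcal/mol of electronic energy to distort partner B into its transition-state shape at B3LYP-D3(BJ)/def2-SVP in the gas phase. Against these two stands an electronic interaction energy of -23.2 kcal/mol between the two distorted partners at the transition state at B3LYP-D3(BJ)/def2-SVP in the gas phase. The 39.3 kcal/mol of electronic energy to distort partner A, the 9.7 kcal/mol of electronic energy to distort partner B and the electronic interaction energy of -23.2 kcal/mol between them add up to the barrier of 25.8 kcal/mol in electronic energy above the separated molecules at B3LYP-D3(BJ)/def2-SVP in the gas phase.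

Does a surrounding medium change the climb? Try two continuum models of one solvent. Going from the gas phase to a conductor-like polarizable continuum model of acetonitrile at B3LYP-D3(BJ)/def2-SVP, in electronic energy, moves the barrier, counted from the separated molecules, by 0.2 kcal/mol: the two values count as about the same. Going from the gas phase to the SMD (solvation model based on density) continuum model of acetonitrile at B3LYP-D3(BJ)/def2-SVP, in electronic energy, lowers the barrier, counted from the separated molecules, by 2.4 kcal/mol.

One question remains for you: how high is the barrier when you change the method and keep the geometry? One set of structures, the saddle point and the minima on both sides as optimised at B3LYP-D3(BJ)/def2-SVP, gives a barrier in electronic energy above the separated molecules in the gas phase of 25.8 kcal/mol at B3LYP-D3(BJ)/def2-SVP, 28.3 kcal/mol at B3LYP/6-31G(d), 30.8 kcal/mol at M06-2X/6-311+G(d,p), 28.3 kcal/mol at M06-2X/6-31G(d) and 31.8 kcal/mol at ωB97M-V/def2-TZVP. The blind forecast of 23.0 kcal/mol for the barrier in electronic energy above the separated molecules at ωB97M-V/def2-TZVP//B3LYP-D3(BJ)/def2-SVP in the gas phase came out 8.8 kcal/mol too low.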